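`CCOC(=O)/[CH:5]=[CH:4]/[O:8][CH2:6][C:7]#[CH:9]>>CCOC(=O)[C@H:5]([CH:9]=[C:7]=[CH2:6])[CH:4]=[O:8]`

`c1ccc(/[CH:5]=[CH:4]/[O:8][CH2:6][C:7]#[CH:9])cc1>>c1ccc([C@H:5]([CH:9]=[C:7]=[CH2:6])[CH:4]=[O:8])cc1`

As drawn, from left to right, either reaction is a propargyl Claisen-type [3,3]-sigmatropic rearrangement to an allene.

What stays the same in both reactions is a chain of six atoms: C5, C4, O8, C6, C7 and C9. Each reactant is a propargyl vinyl ether. C5 and C4 share a double bond, C4 carries the ether oxygen O8, and O8 is bound to the methylene carbon C6. C6 is attached to C7, and C7 is joined by a triple bond to the terminal carbon C9. In both reactions, C5-C9 forms and O8-C6 breaks. C4-O8 rises to a double bond, C5-C4 drops to a single bond, and C6-C7 rises to a double bond. The triple bond between C7 and C9 ends as a double bond. The one group that is changed sits on C5, an end of the new bond: the ethoxycarbonyl member has an ethoxycarbonyl group there, the phenyl member a phenyl group. Each product is an aldehyde in which C4 and O8 form the formyl group on C5. C9, C7 and C6 form an allene, bound to C5 through C9 and ending in the methylene carbon C6. C5 carries hydrogen, the formyl group, the allene chain and the changed group, and is drawn as a stereocentre.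

One set of geometries, from B3LYP-D3(BJ)/def2-SVP, serves both levels; the kind of energy and the medium stay the same throughout: electronic energy, in the gas phase; gaps of 1.0 kcal/mol or less are left uncalled; either member's barrier starts from the reactant at its lowest located minimum.

The ethoxycarbonyl member comes to a barrier of 32.6 kcal/mol at B3LYP/def2-SVP, the phenyl member to one of 29.9 kcal/mol: the phenyl member has the lower one, by 2.7 kcal/mol.

At B3LYP-D3(BJ)/def2-SVP, the ethoxycarbonyl member has a barrier of 30.2 kcal/mol and the phenyl member one of 26.6 kcal/mol; the gap is 3.6 kcal/mol, and the lower barrier is the phenyl member's.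

Going from B3LYP/def2-SVP to B3LYP-D3(BJ)/def2-SVP, the barrier of the ethoxycarbonyl member moves by -2.4 kcal/mol, that of the phenyl member by -3.3 kcal/mol: the gap (the phenyl member's barrier less the ethoxycarbonyl member's) goes from -2.7 kcal/mol to -3.6 kcal/mol and so moves by 0.9 kcal/mol.

For the 79 pairs counted in this class, which 54 reactions make up, by size, the median move is 2.8 kcal/mol for a barrier and 0.6 kcal/mol for a gap, and eight gaps of ten move by 0.9 kcal/mol or less; where the gap is called at B3LYP/def2-SVP, in 65 pairs, the order holds at B3LYP-D3(BJ)/def2-SVP in 59, turns in none and is too close to call in 6; this pair is among those counted.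

With a further pair of the class in view, the estimate of the gap at B3LYP-D3(BJ)/def2-SVP is the gap at B3LYP/def2-SVP, to within 0.9 kcal/mol in eight cases of ten; a barrier by itself moves by 2.8 kcal/mol in the median, at least twice as far as a gap (0.6 kcal/mol); these numbers are on the change of level alone, not on how true either level is.

With 0.9 kcal/mol, the move of this pair's gap lies within the 0.9 kcal/mol that eight of ten keep; the order of the two holds, with the phenyl member the lower at B3LYP/def2-SVP as at B3LYP-D3(BJ)/def2-SVP.

How often such an estimate holds was counted on some computed cases of the class; for further cases it may hold less often.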